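`CC[S+:7]([CH2:8][CH3:9])[CH-:5]c1c(F)c(F)c(F)c(F)c1F>>[CH2:9]=[CH2:8].CC[S:7][CH2:5]c1c(F)c(F)c(F)c(F)c1F`

`CC[S+:7]([CH2:8][CH3:9])[CH-:5]C#N>>[CH2:9]=[CH2:8].CC[S:7][CH2:5]C#N`

Each of the two reactions drawn here, read from left to right, is an alpha',beta elimination of a free sulfonium ylide over five centres, the ylide carbon taking the beta hydrogen, giving an alkene and a sulfide.

The single change between the two structures is the group on C5: a pentafluorophenyl group in the pentafluorophenyl member, a cyano group in the cyano member. The reactants are `CC[S+:7]([CH-:5]c1c(F)c(F)c(F)c(F)c1F)[CH2:8][CH3:9]` and `CC[S+:7]([CH-:5]C#N)[CH2:8][CH3:9]`. In each of them S7 carries a formal positive charge and C5 a formal negative charge. S7 bears two ethyl groups as well as C5, and C5 bears one hydrogen as well as the changed group. One ethyl group takes part in the reaction: C8 is its methylene carbon, bonded to S7, and C9 is its methyl carbon, which holds H9. The other ethyl group stays on S7 unchanged. In both members H9-C5 forms, H9-C9 breaks and C8-S7 breaks, while C9-C8 rises to a double bond. The changed group sits directly on C5, the atom that takes H9, and the bond that joins it to C5 is neither formed nor broken. The products are ethene, `[CH2:9]=[CH2:8]`, from C8 and C9 in both members, and a neutral sulfide: `CC[S:7][CH2:5]c1c(F)c(F)c(F)c(F)c1F` for the pentafluorophenyl member, `CC[S:7][CH2:5]C#N` for the cyano member. In each sulfide S7 links the remaining ethyl group to C5, now a methylene carbon that carries the changed group.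

Two barriers that lie 1.0 kcal/mol or less apart count as too close to call; the zero of both barriers is the reactant at its lowest located minimum; every barrier below is an electronic energy in the gas phase; one set of geometries, from B3LYP-D3(BJ)/def2-SVP, serves both levels.

For the pentafluorophenyl member the barrier at B3LYP/def2-SVP is 14.6 kcal/mol, for the cyano member it is 20.0 kcal/mol: the pentafluorophenyl member has the lower barrier, by 5.4 kcal/mol.

At B3LYP-D3(BJ)/def2-SVP the calculation gives 13.8 kcal/mol for the pentafluorophenyl member and 19.4 kcal/mol for the cyano member; the gap is 5.6 kcal/mol, and the lower barrier is the pentafluorophenyl member's.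

Set against B3LYP/def2-SVP, B3LYP-D3(BJ)/def2-SVP moves the pentafluorophenyl member's barrier by -0.8 kcal/mol and the cyano member's by -0.6 kcal/mol; the gap, the cyano member's barrier less the pentafluorophenyl member's, goes from +5.4 kcal/mol to +5.6 kcal/mol: a move of 0.2 kcal/mol.

For the 40 pairs counted in this class, which 33 reactions make up, a single barrier moves by a median of 0.6 kcal/mol, the gap of a pair by a median of 0.4 kcal/mol, signs left aside; eight of ten gaps stay within 0.8 kcal/mol; of the 29 pairs whose gap is called at B3LYP/def2-SVP, the order at B3LYP-D3(BJ)/def2-SVP is the same in 21, the reverse in none and too close to call in 8; this pair is one of those counted.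

Should a further pair of this class come up, take the gap at B3LYP/def2-SVP as the estimate of the gap at B3LYP-D3(BJ)/def2-SVP, usually to within 0.8 kcal/mol; a barrier by itself moves by 0.6 kcal/mol in the median, more than a gap (0.4 kcal/mol) but less than twice as far; none of these numbers says how accurate either level is.

The gap of this pair moves by 0.2 kcal/mol, which lies within the 0.8 kcal/mol that covers eight cases of ten; the order of the two holds, with the pentafluorophenyl member the lower at B3LYP/def2-SVP as at B3LYP-D3(BJ)/def2-SVP.

How often such an estimate holds was counted on some computed cases of the class; for further cases it may hold less often.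

Outside that comparison, on the same geometries, the more reliable ωB97M-V/def2-TZVP gives barriers of 23.1 kcal/mol for the pentafluorophenyl member and 29.6 kcal/mol for the cyano member.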